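Which groups sit at the reacting atoms of `Clc1ccccc1[N:6]=[N+:8]=[N-:5].FC(F)C[C:9]#[CH:4]>>FC(F)C[c:9]1[n:5][n:8][n:6](-c2ccccc2Cl)[cH:4]1`? N6 carries a phenyl ring with a chlorine on the neighbouring ring carbon, N8 stands in the middle of the azide, and N5 is its bare end. C4 is the alkyne end that bears hydrogen, while C9 bears a methylene, and that methylene bears the difluoromethyl group. N6-C4 and N5-C9 are the new bonds. The drawn product holds a five-membered ring of three nitrogen and two carbon atoms.

The step drawn here, read from left to right, is a 1,3-dipolar cycloaddition of an azide to an alkyne.

What should the climb and the energy release be, judged from these structures alone? The forecaster reasoned that neither the chlorine-bearing ring nor the distant difluoromethyl group would shift the barrier strongly. It thought that bending the linear azide and alkyne would be the costly part. The forecaster argued that trading two pi bonds for two sigma bonds should release a great deal of energy.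

Before testing that, a sceptic must ask what a barrier is counted in and from where. Unless the sentence names something else, read every energy as electronic energy at ωB97M-V/def2-TZVP on geometries from B3LYP-D3(BJ)/def2-SVP in the gas phase and every barrier as measured from the separated molecules. Read that way, the saddle point stands at a barrier of 17.7 kcal/mol in electronic energy above the separated molecules at ωB97M-V/def2-TZVP//B3LYP-D3(BJ)/def2-SVP in the gas phase. The blind forecast of 23.0 kcal/mol for the barrier in electronic energy above the separated molecules at ωB97M-V/def2-TZVP//B3LYP-D3(BJ)/def2-SVP in the gas phase turned out 5.3 kcal/mol too high.

Is bare electronic energy enough? Including vibrations at their zero point brings a barrier of 18.4 kcal/mol in electronic energy with zero-point energy above the separated molecules at ωB97M-V/def2-TZVP//B3LYP-D3(BJ)/def2-SVP in the gas phase. Enthalpy is the next kind to ask about, and it yields a barrier of 18.1 kcal/mol in enthalpy above the separated molecules at ωB97M-V/def2-TZVP//B3LYP-D3(BJ)/def2-SVP in the gas phase. And once free energy enters? The calculation has a barrier of 30.8 kcal/mol in free energy (harmonic, 1 atm) above the separated molecules at ωB97M-V/def2-TZVP//B3LYP-D3(BJ)/def2-SVP in the gas phase. How much hangs on the treatment of the low modes? Handled after Grimme, they leave a barrier of 32.1 kcal/mol in free energy (low modes after Grimme, 1 atm) above the separated molecules at ωB97M-V/def2-TZVP//B3LYP-D3(BJ)/def2-SVP in the gas phase. A further choice hides in the reference state. The standard state of a free energy for dissolved molecules is unit molar concentration of each species. On that footing the two treatments stand at a barrier of 28.9 kcal/mol in free energy (harmonic, 1 M) above the separated molecules at ωB97M-V/def2-TZVP//B3LYP-D3(BJ)/def2-SVP in the gas phase and a barrier of 30.2 kcal/mol in free energy (low modes after Grimme, 1 M) above the separated molecules at ωB97M-V/def2-TZVP//B3LYP-D3(BJ)/def2-SVP in the gas phase.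

Where does the count begin? The two partners also form a complex at the reactant end of the path, and from that minimum the climb is a barrier of 24.0 kcal/mol in electronic energy above the complex of the two partners at ωB97M-V/def2-TZVP//B3LYP-D3(BJ)/def2-SVP in the gas phase. Counted from the complex of the two partners the barrier in electronic energy at B3LYP-D3(BJ)/def2-SVP in the gas phase is 7.9 kcal/mol higher than counted from the separated molecules. The depth of the complex is no sharp number here: in a double-zeta basis close partners borrow each other's basis functions, and that lowers both the complex and the transition state by a few kcal/mol against the separated molecules. The same complex as zero yields a barrier of 25.7 kcal/mol in free energy (harmonic, 1 atm) above the complex of the two partners at ωB97M-V/def2-TZVP//B3LYP-D3(BJ)/def2-SVP in the gas phase. With the low modes handled after Grimme, the figure is a barrier of 25.1 kcal/mol in free energy (low modes after Grimme, 1 atm) above the complex of the two partners at ωB97M-V/def2-TZVP//B3LYP-D3(BJ)/def2-SVP in the gas phase.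

Where does the step lead? The path ends at a reaction energy of -68.7 kcal/mol in electronic energy between the minima at the two ends of the path at ωB97M-V/def2-TZVP//B3LYP-D3(BJ)/def2-SVP in the gas phase. The same two ends show a reaction energy of -65.8 kcal/mol in electronic energy between the minima at the two ends of the path at B3LYP-D3(BJ)/def2-SVP in the gas phase. The separate molecules give a reaction energy of -75.0 kcal/mol in electronic energy between the separate, relaxed molecules of the two sides at ωB97M-V/def2-TZVP//B3LYP-D3(BJ)/def2-SVP in the gas phase. As for the energy of reaction, the blind forecast of -58.0 kcal/mol for the reaction energy in electronic energy between the separate, relaxed molecules of the two sides at ωB97M-V/def2-TZVP//B3LYP-D3(BJ)/def2-SVP in the gas phase turned out 17.0 kcal/mol too high.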